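`C[C:2](C)=[S+:1][O-:6].CO/[CH:9]=[CH:4]/C=O>>CO[C@H:9]1[C:2](C)(C)[S:1][O:6][C@@H:4]1C=O`

`C[C:2](C)=[S+:1][O-:6].O=C/[CH:4]=[CH:9]/C(F)(F)F>>C[C:2]1(C)[S:1][O:6][C@H:4](C=O)[C@H:9]1C(F)(F)F`

The two reactions drawn here belong to one class: read from left to right, each is a 1,3-dipolar cycloaddition of a sulfine (a thiocarbonyl oxide) to an alkene.

The methoxy member and the trifluoromethyl member share one dipole, the sulfine. In it, C2 carries two methyl groups and a double bond to S1, and S1, with a positive formal charge, is bonded to O6, with a negative one. Each alkene partner has a double bond between C9 and C4, and a formyl group stands on C4. In both reactions two bonds form, C2-C9 and O6-C4. No bond is drawn as breaking outright; C2-S1 drops to a single bond, and C9-C4 drops to a single bond. The one group that is changed stands on C9: a methoxy group, bonded through its oxygen, in the methoxy member, and a trifluoromethyl group, bonded through its carbon, in the trifluoromethyl member. The changed group thus lies directly on an atom that takes up a new bond, C2-C9, and the formyl group lies on the other alkene atom, C4, which takes up O6. Each product is a neutral five-membered ring of C2, S1, O6, C4 and C9, with sulfur bonded to oxygen, two methyl groups on C2, the formyl group on C4 and the changed group on C9.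

The barriers are given at B3LYP-D3(BJ)/def2-SVP, in the gas phase, all of them; no structure is optimised anew for the other kind of energy: geometries and harmonic frequencies are those of B3LYP-D3(BJ)/def2-SVP; both members' barriers are counted from the separated molecules; two barriers that lie 1.0 kcal/mol or less apart count as too close to call; for the free energies every molecule counts as an ideal gas at 1 atm and 298.15 K; at the saddle point the two molecules move as one: of two molecules' translation and rotation only one molecule's is left, and the free energy counts that loss where the electronic energy does not. Each member's transition state is the endo one; the exo paths are not compared here. In electronic energy, the methoxy member has a barrier of 21.9 kcal/mol and the trifluoromethyl member one of 10.1 kcal/mol, a gap of 11.8 kcal/mol with the trifluoromethyl member as the lower. The barriers in free energy are 36.7 kcal/mol for the methoxy member and 25.9 kcal/mol for the trifluoromethyl member, a gap of 10.8 kcal/mol with the trifluoromethyl member as the lower. With the change of the kind of energy the methoxy member's barrier moves by +14.8 kcal/mol and the trifluoromethyl member's by +15.8 kcal/mol; with its sign, as the trifluoromethyl member's barrier less the methoxy member's, the gap reads -11.8 kcal/mol and then -10.8 kcal/mol: a move of 1.0 kcal/mol. Across 436 counted pairs of 356 reactions in this class, barriers move by 14.8 kcal/mol in the median, gaps by 0.4 kcal/mol, each taken without its sign; in eight of ten pairs the gap moves by 0.8 kcal/mol at most; of the 297 pairs whose gap is called in electronic energy, the order in free energy is the same in 245, the reverse in none and too close to call in 52; this pair is among those counted. As for a further pair of this class, take the gap in electronic energy as the estimate of the gap in free energy, usually to within 0.8 kcal/mol; against a gap's 0.4 kcal/mol, a barrier's own median move is 14.8 kcal/mol: twice as much or more; how true the harmonic treatment is lies outside these numbers. Here the gap moves by 1.0 kcal/mol, which is beyond the allowance of 0.8 kcal/mol; the trifluoromethyl member has the lower barrier in electronic energy and in free energy alike: the order holds.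

How often such an estimate holds was counted on some computed cases of the class; for further cases it may hold less often.

Oxidised sulfur needs a larger basis than def2-SVP. On the same geometries the more reliable ωB97M-V/def2-TZVP gives electronic barriers of 33.9 kcal/mol for the methoxy member and 22.3 kcal/mol for the trifluoromethyl member.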